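A: On seeing `[H]/N=C\[C:1]1([OH:2])[NH:3][C:4]1(C)O` beside `[H]/N=C\[C:1](=[N:3]\[H])[C:4](C)(O)[OH:2]`, the forecaster thought of a three-membered ring that opens while a hydroxyl group shifts to the neighbouring carbon.

B: Let me read the drawings myself. In the reactant C1, N3 and C4 make up the ring. C1 carries the hydroxyl oxygen O2 and the imine side chain. C4 carries a methyl group and a hydroxyl group of its own.

A: And in the product the ring is gone. C4-N3 breaks, C1-O2 breaks, and C4-O2 forms. C4 then bears two hydroxyl groups and the methyl group, and C1-N3 rises to a double bond.

B: How did the forecaster get from there to a barrier?

A: The forecaster reasoned that O2 has to bridge both carbons at once while the ring nitrogen is partly bound. It thought this bridging geometry poor, and it expected O2 to carry charge at the transition state. The forecaster argued that the hydroxyl group on C4 would steady a developing positive charge there. It also reasoned that the lone pair on N3 would push toward C1 as O2 departs. The barrier guessed from all this should be read as a weighing of the poor bridge against these helps.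

B: And where on the scale between reactant and product did it put the transition state?

A: The forecaster reasoned that a large driving force should keep the transition state from being late. It thought the need to bridge would keep both carbon-oxygen distances long, so it expected a central transition state. The forecaster pictured the breaking C1-O2 contact as the shorter of the two carbon-oxygen distances.

B: Good. Now whose numbers do we compare with?

A: A word on that comes next.

Bond orders (Wiberg, IAO basis) and IAO charges are ours, at B3LYP-D3(BJ)/def2-SVP on the geometries of the RGD1 data set. The saddle point and the energies are that set's own: electronic energies at B3LYP-D3/TZVP in the gas phase, each side as the set optimised it. The set assigned the saddle point to this reaction with a trained classifier, and it reports no path followed from it at a DFT level.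

B: Geometry, then. What do the three changing distances look like?

A: The saddle point shows 2.20 Å for C4-O2 and 2.36 Å for C4-N3 and 1.75 Å for C1-O2 at the transition state.

B: And the bond orders that go with them?

A: The calculation gives C4-O2 with a bond order of 0.21, C4-N3 with a bond order of 0.23 and C1-O2 with a bond order of 0.48. Beside them stands C1-N3 with a bond order of 1.42.

B: How far has each bond come?

A: On the two breaking bonds: C4-N3 has made 81% of its change in bond order, and C1-O2 has made 53% of its change in bond order. On the forming bond: C4-O2 has made 21% of its change in bond order. Over the set, on average the three forming and breaking bonds stand at 51% of their change in bond order, and the calculation gives a synchronicity of 0.70 at the transition state.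

B: The forecaster spoke of charge on the oxygen. What do the charges say?

A: The calculation gives O2 with a charge of -0.68 e at the transition state and C4 with a charge of 0.38 e. The other two reacting atoms are N3 with a charge of -0.56 e and C1 with a charge of 0.22 e.

B: Now the energies.

A: The calculation gives a 55.5 kcal/mol barrier above the reactant. For the whole step it gives a reaction energy that comes to -15.6 kcal/mol. The way back has a 71.1 kcal/mol reverse barrier above the product.

B: Then item by item. The position of the transition state?

A: On the position: the blind forecast that the transition state would be central holds: the saddle point is central.

B: The forming bond?

A: On C4-O2: the blind forecast of 2.05 Å for C4-O2 at the transition state came out 0.15 Å too short, which counts as a hit.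

B: The breaking carbon-oxygen bond?

A: On C1-O2: the forecast of 1.95 Å for C1-O2 came out 0.20 Å too long.

B: And the height?

A: On the barrier: the blind forecast of 36.0 kcal/mol for the barrier came out 19.5 kcal/mol too low.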